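`CC(C)/[CH:4]=[S+:7]/[O-:6].CC/[CH:8]=[CH:2]\C>>CC[C@H:8]1[O:6][S:7][C@H:4](C(C)C)[C@H:2]1C`

`CC(C)/[CH:4]=[S+:7]/[O-:6].C/[CH:2]=[CH:8]\OC(F)(F)F>>CC(C)[C@H:4]1[S:7][O:6][C@H:8](OC(F)(F)F)[C@@H:2]1C`

One class holds both reactions shown: taken from left to right as drawn, either one is a 1,3-dipolar cycloaddition of a sulfine (a thiocarbonyl oxide) to an alkene.

In the ethyl member and the trifluoromethoxy member alike, the left-hand side holds the same sulfine: an isopropyl group on C4, C4 double-bonded to S7, and O6 attached to S7, with the positive charge drawn on S7 and the negative one on O6. Its partner in both is an alkene with C2 double-bonded to C8 and a methyl group on C2. The right-hand side of each reaction is a single molecule, a saturated five-membered ring running C8, O6, S7, C4, C2 and back to C8. Two bonds form: C4-C2 joins the sulfine's carbon to C2, and O6-C8 joins the sulfine's oxygen to C8. C4-S7 drops to a single bond, C2-C8 drops to a single bond, and the two formal charges are gone. The one group that changes stands on C8: an ethyl group in the ethyl member, and in the trifluoromethoxy member a trifluoromethoxy group, joined to C8 through its own oxygen atom. C8 is itself an atom whose bonds change, and the group sits directly on it on each side: on an alkene carbon on the left, and on the right on the ring carbon that carries O6.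

A reaction energy is, for both members, the difference between the separate, relaxed molecules of the two sides, left-hand side subtracted from right-hand side; neither the kind of energy nor the medium changes: each number is an electronic reaction energy in the gas phase; lower means more negative or less positive, and a lower member is named only where the two differ by more than 1.0 kcal/mol; the four numbers rest on the structures optimised at B3LYP-D3(BJ)/def2-SVP.

At B3LYP/def2-SVP the ethyl member shows a reaction energy of -35.8 kcal/mol, the trifluoromethoxy member one of -40.6 kcal/mol: the trifluoromethoxy member is lower in reaction energy by 4.8 kcal/mol.

The reaction energies at B3LYP-D3(BJ)/def2-SVP are -46.1 kcal/mol (the ethyl member) and -50.2 kcal/mol (the trifluoromethoxy member), so that the trifluoromethoxy member lies 4.1 kcal/mol lower.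

The difference, the trifluoromethoxy member's reaction energy less the ethyl member's, is itself a reaction energy: that of a formal exchange, the trifluoromethoxy member's reaction run forwards and the ethyl member's run backwards.

As the level changes, the ethyl member's reaction energy shifts by -10.3 kcal/mol, the trifluoromethoxy member's by -9.6 kcal/mol; the difference was -4.8 kcal/mol and becomes -4.1 kcal/mol: a change of 0.7 kcal/mol.

For 480 pairs from 376 reactions of the class, a pair's difference changes by a median of 0.5 kcal/mol, against 9.4 kcal/mol for a reaction energy alone, both as sizes; in eight pairs out of ten the change is 1.2 kcal/mol or less; for the 372 pairs that can be ranked at B3LYP/def2-SVP, the ranking at B3LYP-D3(BJ)/def2-SVP is the same in 347, reversed in none and too close to call in 25; that count includes this pair.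

In the case of one more pair from this class, take the difference at B3LYP-D3(BJ)/def2-SVP to be its value at B3LYP/def2-SVP: within 1.2 kcal/mol of that value eight times out of ten; the ranking is kept in 347 of 372 ranked pairs; the 0.5 kcal/mol of a difference compares with 9.4 kcal/mol for a reaction energy on its own: at least double; the 1.2 kcal/mol reflects how the differences scatter, not how accurate either level is.

Held against that rule, this pair's difference changes by 0.7 kcal/mol, within the rule's 1.2 kcal/mol; at B3LYP/def2-SVP as at B3LYP-D3(BJ)/def2-SVP, the lower reaction energy belongs to the trifluoromethoxy member.

How often such an estimate holds was counted on some computed cases of the class; for further cases it may hold less often.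

The def2-SVP basis is too small for the bonds of oxidised sulfur. On the same geometries the more reliable ωB97M-V/def2-TZVP gives reaction energies of -37.3 kcal/mol for the ethyl member and -41.0 kcal/mol for the trifluoromethoxy member.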